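Two bonds have to break in `O=[C:1]1[O:9][C@H:10]2[CH:5]=[CH:6][C@@H:11]1[CH:2]=[CH:3]2`: C11-C1 and C10-O9. No new connection between atoms that were apart appears in the drawn products. C10 and C11 are the bridgeheads of the bicyclic skeleton. Three bridges of two atoms each join them: C2 and C3, which carry a double bond; C5 and C6, which carry another; and C1 and O9, where C1 also holds the carbonyl oxygen. Any two bridges close a six-membered ring with the bridgeheads, so the skeleton holds three six-membered rings. Cutting C11-C1 and C10-O9 removes the third bridge as a unit: C1, O9 and the carbonyl oxygen leave as `O=[C:1]=[O:9]`, and the ring of C11, C2, C3, C10, C5 and C6 remains as `[cH:11]1[cH:2][cH:3][cH:10][cH:5][cH:6]1`. Seven other bonds change their order; by bond order is meant the Wiberg bond order in the IAO basis. O9-C1 rises to a double bond. C11-C2, C11-C6, C3-C10 and C10-C5 are drawn single in the reactant and gain double-bond character in the product ring, whereas C2-C3 and C6-C5, drawn double in the reactant, become bonds of that same ring.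

The step drawn here, read from left to right, is a retro-Diels-Alder loss of carbon dioxide from the bicyclic adduct of a 2-pyrone and an alkyne.

Three matters are open. Where on the path does the transition state lie, and how high is it? Do C11-C1 and C10-O9 change together or one after the other? And how much of these two bonds remains toward the product end?

For the energies along the path, barriers are counted from the minimum at the reactant end of the path; unless something else is named they are given in electronic energy, in the gas phase, at B3LYP-D3(BJ)/def2-SVP. The bonds to watch are the two that tie the carbon dioxide unit to the bridgeheads. 4% into the stretch of the path in which the bonds change, the electronic energy at B3LYP-D3(BJ)/def2-SVP in the gas phase stands at 4.4 kcal/mol above the minimum at the reactant end of the path; C11-C1 is 1.58 Å long (bond order 0.87), C10-O9 is 1.62 Å long (0.79).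

The next place to look is the top of the energy profile, where the same two bonds are again the ones to read. Along this path, the transition state comes at 34% of the stretch of the path in which the bonds change. 34% into the stretch of the path in which the bonds change, the electronic energy at B3LYP-D3(BJ)/def2-SVP in the gas phase stands at 13.9 kcal/mol above the minimum at the reactant end of the path; C11-C1 is 1.75 Å long (bond order 0.65), C10-O9 is 1.92 Å long (0.46). Judged by how far the bond changes have come, the transition state is early. The calculation finds a barrier of 13.9 kcal/mol in electronic energy above the minimum at the reactant end of the path at B3LYP-D3(BJ)/def2-SVP in the gas phase. Beside it stands a barrier of 18.7 kcal/mol in electronic energy above the minimum at the reactant end of the path at ωB97M-V/def2-TZVP//B3LYP-D3(BJ)/def2-SVP in the gas phase.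

How do the two breaking bonds relate to each other along the way? Along the path the bonds change in one stage. At the transition state, C11-C1 is less advanced than C10-O9. Each bond also has its own midpoint on the path: C10-O9 reaches half of its change at 35% of the stretch of the path in which the bonds change, and C11-C1 reaches half of its change at 50% of that stretch.

What remains of the link between the carbon dioxide unit and the six-membered ring is the next thing to inspect. 97% into the stretch of the path in which the bonds change, the electronic energy at B3LYP-D3(BJ)/def2-SVP in the gas phase stands at 27.2 kcal/mol below the minimum at the reactant end of the path; C11-C1 is 2.36 Å long (bond order 0.08), C10-O9 is 2.37 Å long (0.02). At 97% of that stretch the path is not yet at its end: the energy there lies 26.6 kcal/mol above the minimum at the product end of the path. The computed step has a reaction energy of -53.8 kcal/mol in electronic energy between the minima at the two ends of the path at B3LYP-D3(BJ)/def2-SVP in the gas phase.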